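Bonds to make, starting from the dipole `C[C:7]#[N+:3][S-:6]` and the carbonyl partner `C[C:5](c1ncco1)=[O:4]`: the dipole has the ends C7 and S6, joined through N3, the carbonyl has the ends C5 and O4, and each dipole end has to pick up one carbonyl end. Nothing is lost outright. C5-O4 drops to a single bond, and C7-N3 goes from triple to double as drawn. The formal charges on N3 and S6 are gone from the drawn products.

Two pairings exist. In one pairing C7-C5 forms and S6-O4 forms, which is the reaction `C[C:7]#[N+:3][S-:6].C[C:5](c1ncco1)=[O:4]>>C[C:7]1=[N:3][S:6][O:4][C@:5]1(C)c1ncco1`, with `C[C:7]1=[N:3][S:6][O:4][C@:5]1(C)c1ncco1` as product. In that product S6 is bonded to N3 and O4, C7 is bonded to N3 and C5, and C5 still holds its methyl group and its oxazole ring. The carbon to dipole carbon path: this way round is one of two ways in which these two partners could add; calculation alone does not settle which way such partners take in an experiment.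

The other pairing swaps the ends: C7-O4 forms and S6-C5 forms, in `C[C:7]#[N+:3][S-:6].C[C:5](c1ncco1)=[O:4]>>C[C:7]1=[N:3][S:6][C@@:5](C)(c2ncco2)[O:4]1`, giving `C[C:7]1=[N:3][S:6][C@@:5](C)(c2ncco2)[O:4]1`. Here C5 ends up bonded to S6 and O4, beside its methyl group and oxazole ring, and C7 to N3 and O4. The path names just say where the carbonyl carbon C5 goes: to the dipole carbon or to the dipole sulfur. Both drawn products carry a five-membered ring built from the same kinds of atoms, two carbons, a nitrogen, a sulfur and an oxygen, in a different sequence.

Open questions for later me: how far have the two new bonds come at each transition state, how high does each barrier stand, and what charges do C7 and S6 carry at the two saddle points?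

Conventions for what comes next: the charges are IAO charges and the bond orders are of Wiberg's kind, in the IAO basis, at B3LYP-D3(BJ)/def2-SVP. Take the carbon to dipole carbon path: on average the two forming bonds stand at 43% of their change in bond order at the transition state of the carbon to dipole carbon path. On its place along the path, the transition state of the carbon to dipole carbon path is central. The carbonyl ends at that saddle point show a charge of 0.24 e on C5 at the transition state of the carbon to dipole carbon path and a charge of -0.46 e on O4.

Over to the carbon to dipole sulfur path, with the same questions: on average the two forming bonds stand at 34% of their change in bond order at the transition state of the carbon to dipole sulfur path. The transition state of the carbon to dipole sulfur path is early. Its carbonyl ends show a charge of 0.30 e on C5 at the transition state of the carbon to dipole sulfur path and a charge of -0.43 e on O4.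

Now the energies. The level here is ωB97M-V/def2-TZVP//B3LYP-D3(BJ)/def2-SVP in the gas phase and the kind of energy electronic energy, save where another is named; a barrier is measured from the separated molecules. Side by side, from the carbon to dipole carbon path to the carbon to dipole sulfur path the barrier in electronic energy above the separated molecules at ωB97M-V/def2-TZVP//B3LYP-D3(BJ)/def2-SVP in the gas phase goes down by 13.8 kcal/mol, from 18.0 kcal/mol to 4.2 kcal/mol. The carbon to dipole sulfur path is favoured over the carbon to dipole carbon path, of the paths computed. For a second reading of the same pair, the barrier in electronic energy above the separated molecules at B3LYP-D3(BJ)/def2-SVP in the gas phase on the carbon to dipole carbon path, 14.7 kcal/mol, is higher than that on the carbon to dipole sulfur path, 0.8 kcal/mol. On the product side, the calculation has this comparison: the reaction energy in electronic energy between the separate, relaxed molecules of the two sides at ωB97M-V/def2-TZVP//B3LYP-D3(BJ)/def2-SVP in the gas phase on the carbon to dipole sulfur path, -37.5 kcal/mol, is lower than that on the carbon to dipole carbon path, -21.9 kcal/mol.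

Back to the saddle points, one question at a time. How evenly do the two new bonds come along on each path? In the computed structures, the synchronicity at the transition state of the carbon to dipole carbon path, 0.90, is smaller than that at the transition state of the carbon to dipole sulfur path, 0.97. What about the dipole ends? At S6, the charge on S6 at the transition state of the carbon to dipole sulfur path, -0.03 e, is more negative than that at the transition state of the carbon to dipole carbon path, 0.28 e. At C7, the charge on C7 at the transition state of the carbon to dipole sulfur path, 0.27 e, is more positive than that at the transition state of the carbon to dipole carbon path, 0.12 e. Does the charge on C7 at the transition state go along with the barrier in this pair?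

In this pair the lower barrier in electronic energy above the separated molecules at ωB97M-V/def2-TZVP//B3LYP-D3(BJ)/def2-SVP in the gas phase goes with the more positive charge on C7 at the transition state.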